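`N#CC[N:3]=[N+:1]=[N-:4].COC[C:8](C)=[CH2:6]>>COC[C@:8]1(C)[N:3](CC#N)[N:1]=[N:4][CH2:6]1`

`N#CC[N:3]=[N+:1]=[N-:4].C[C:8](C)=[CH2:6]>>C[C:8]1(C)[N:3](CC#N)[N:1]=[N:4][CH2:6]1`

The two reactions drawn here belong to one class: read from left to right, each is a 1,3-dipolar cycloaddition of an azide to an alkene.

One change separates the two reactions: the methoxymethyl member has a methoxymethyl group on C8, and the methyl member has a methyl group there. That group sits directly on a reacting atom: C8 gains a new bond. The azide is cyanomethyl azide in both: N3 carries the cyanomethyl group, N1 is the central nitrogen with the formal plus charge, and N4 is the terminal nitrogen with the formal minus charge. The alkene is methallyl methyl ether in the methoxymethyl member and isobutene in the methyl member. In each, C6 is the unsubstituted methylene end of the double bond and C8 is the other end, which also holds one methyl group common to the pair. Two new bonds form in both reactions, N3-C8 and N4-C6. C8-C6 drops to a single bond, and N3-N1 drops to a single bond. No bond breaks outright. Each product is a triazoline: a ring of five atoms, running N3, N1, N4, C6, C8, with a double bond between N1 and N4 and the cyanomethyl group still on N3. C8 is now bonded to N3, C6, a methyl group and the varied group. The methoxymethyl member's product is drawn as one enantiomer with C8 as a stereocentre; the methyl member's product carries two methyl groups on C8.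

Electronic energy and the gas phase apply to every barrier here; for either member a barrier is the height above the separated molecules; two barriers that lie 1.0 kcal/mol or less apart count as too close to call; one set of geometries, from B3LYP-D3(BJ)/def2-SVP, serves both levels. The methoxymethyl member's barrier stands at 16.4 kcal/mol and the methyl member's at 21.3 kcal/mol at M06-2X/def2-TZVP: the methoxymethyl member has the lower barrier, by 4.9 kcal/mol. The barriers at ωB97M-V/def2-TZVP are 14.0 kcal/mol for the methoxymethyl member and 18.9 kcal/mol for the methyl member: the methoxymethyl member has the lower barrier, by 4.9 kcal/mol. From M06-2X/def2-TZVP to ωB97M-V/def2-TZVP the methoxymethyl member's barrier moves by -2.4 kcal/mol and the methyl member's by -2.4 kcal/mol; the gap, the methyl member's barrier less the methoxymethyl member's, stays at +4.9 kcal/mol: unchanged to the tenth. Across 648 counted pairs of 640 reactions in this class, the same change of level moves a barrier by 2.3 kcal/mol in the median and a pair's gap by 0.2 kcal/mol, sizes without sign; eight of ten gaps move by 0.4 kcal/mol or less; counted over the 374 pairs whose gap is called at M06-2X/def2-TZVP: the same order at ωB97M-V/def2-TZVP in 353, the other order in none, too close to call in 21; this pair is among those counted. Should a further pair of this class come up, the gap at ωB97M-V/def2-TZVP is estimated as the gap at M06-2X/def2-TZVP, plus or minus 0.4 kcal/mol in eight cases of ten; against a gap's 0.2 kcal/mol, a barrier's own median move is 2.3 kcal/mol: twice as much or more; these numbers leave aside how near either level comes to the truth. Worked on this pair: a move of 0.0 kcal/mol, within the allowance of 0.4 kcal/mol; the methoxymethyl member has the lower barrier at M06-2X/def2-TZVP and at ωB97M-V/def2-TZVP alike: the order holds.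

How often such an estimate holds was counted on some computed cases of the class; for further cases it may hold less often.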